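Let us start with what stands on the board. One partner is `[C-:6]#[O+:3]`: two atoms, a formal negative charge on C6 and a formal positive charge on O3. The other partner is `CC(=O)[C:4](=O)[NH:9]O`. Here C4 is a carbonyl carbon that carries an acetyl group on one side and the nitrogen N9 on the other, and N9 itself bears a hydrogen and a hydroxyl group. The product is `CC(=O)[C:4](=O)[C:6](=[O:3])[NH:9]O`, in which C6 has been slipped in between C4 and N9, a chain of three carbonyl carbons next to one another.

So we can read the bookkeeping straight off the drawings. C6-C4 forms, N9-C6 forms, and N9-C4 breaks. At the saddle point C4, C6 and N9 make up a three-membered ring of reacting atoms, while O3 hangs outside it on C6.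

Now our questions. How high is the barrier for pushing one carbon atom into an amide-type bond in a single step? And what does that number become when other levels are applied to the same optimised structures, the saddle point and its minima alike?

Before any energy goes on the board we fix the convention: energies are given in electronic energy at B3LYP-D3(BJ)/def2-SVP in the gas phase, unless something else is named, and a barrier is counted from the separated molecules.

For the insertion itself the calculation gives a barrier of 51.3 kcal/mol in electronic energy above the separated molecules at B3LYP-D3(BJ)/def2-SVP in the gas phase.

Now we go down our list one name at a time. The single points yield a barrier of 54.5 kcal/mol in electronic energy above the separated molecules at B3LYP/def2-SVP//B3LYP-D3(BJ)/def2-SVP in the gas phase. As for the shift, set against B3LYP-D3(BJ)/def2-SVP, B3LYP/def2-SVP//B3LYP-D3(BJ)/def2-SVP raises the barrier, counted from the separated molecules, by 3.2 kcal/mol, both in electronic energy in the gas phase.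

Next on our list we find a barrier of 57.6 kcal/mol in electronic energy above the separated molecules at M06-2X/def2-TZVP//B3LYP-D3(BJ)/def2-SVP in the gas phase. Written as a difference, set against B3LYP-D3(BJ)/def2-SVP, M06-2X/def2-TZVP//B3LYP-D3(BJ)/def2-SVP raises the barrier, counted from the separated molecules, by 6.3 kcal/mol, both in electronic energy in the gas phase.

The remaining entry comes out with a barrier of 57.5 kcal/mol in electronic energy above the separated molecules at ωB97M-V/def2-TZVP//B3LYP-D3(BJ)/def2-SVP in the gas phase. For this one, set against B3LYP-D3(BJ)/def2-SVP, ωB97M-V/def2-TZVP//B3LYP-D3(BJ)/def2-SVP raises the barrier, counted from the separated molecules, by 6.1 kcal/mol, both in electronic energy in the gas phase.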